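`COc1ccccc1[N+:2](=[CH2:9])[CH-:8]/[CH:3]=[CH:6]/C`

One bond has to be made, C9-C6, and the drawing marks none as broken outright: `COc1ccccc1[N+:2](=[CH2:9])[CH-:8]/[CH:3]=[CH:6]/C>>COc1ccccc1[N:2]1[CH2:9][C@@H:6](C)[CH:3]=[CH:8]1`. As drawn, from left to right, this step is a 1,5-electrocyclisation of a C-vinyl azomethine ylide. A name proves nothing, so read the atoms.

On the left, N2 carries the benzene ring with its methoxy group, stands double-bonded to the methylene carbon C9 and bears a formal positive charge. N2 is also single-bonded to C8, which bears the formal negative charge. C8 is joined to C3, and C3 is double-bonded to C6, which carries the methyl group. The chain therefore runs C9, N2, C8, C3, C6, and its two ends are C9 and C6. The product as drawn holds a five-membered ring with one nitrogen and no formal charges. The drawing demands further changes. N2-C9 drops to a single bond, C3-C6 drops to a single bond, and C8-C3 rises to a double bond. On the right C6 is a stereocentre, drawn with one configuration; on the left it is an alkene carbon. All of this is bookkeeping of the drawing, which names atoms and gives no heights, so the calculation has to be asked.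

Two conventions come first, stated openly. For all that follows, energies are given in electronic energy at B3LYP-D3(BJ)/def2-SVP in the gas phase and a barrier is counted from the minimum at the reactant end of the path, unless something else is named. Likewise, bond orders are Wiberg bond orders in the IAO basis.

The whole matter turns on C9 and C6, the two ends of the chain. How far apart do they stand near the start of the stretch in which the bonds change? 1% of the way along the stretch of the path in which the bonds change, the electronic energy at B3LYP-D3(BJ)/def2-SVP in the gas phase lies 5.2 kcal/mol above the minimum at the reactant end of the path; C9-C6 measures 2.91 Å (bond order 0.21).

The methyl-bearing C6 remains the atom to watch. Where along that stretch does the transition state lie? The transition state comes at 44% of the stretch of the path in which the bonds change. How high is it? The calculation finds a 9.3 kcal/mol barrier in electronic energy above the minimum at the reactant end of the path at B3LYP-D3(BJ)/def2-SVP in the gas phase. Beside that stands an 8.8 kcal/mol barrier in electronic energy above the minimum at the reactant end of the path at ωB97M-V/def2-TZVP//B3LYP-D3(BJ)/def2-SVP in the gas phase.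

The next check falls on the forming bond itself. How far has C9-C6 come at that saddle point? Early or late is judged here by the bond order: the forming bond has come 31% of its way at the transition state (early under 40%, late over 60%), which makes it early; the place on the way, in per cent of the stretch, is a second measure. Along the path the bonds change in one stage. At which point of the stretch does C9-C6 reach the middle of its change? C9-C6 has made half of its change by 57% of the stretch of the path in which the bonds change. And what do the length and order of C9-C6 come to at the middle of the stretch? 50% of the way along the stretch of the path in which the bonds change, the electronic energy at B3LYP-D3(BJ)/def2-SVP in the gas phase lies 9.0 kcal/mol above the minimum at the reactant end of the path; C9-C6 measures 2.42 Å (bond order 0.49).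

At 50% of that stretch the path is not yet at its end: the energy there lies 49.4 kcal/mol above the minimum at the product end of the path. The step comes with a -40.4 kcal/mol reaction energy in electronic energy between the minima at the two ends of the path at B3LYP-D3(BJ)/def2-SVP in the gas phase.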